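The starting molecule `CO[C:1](=[CH2:8])[O:9][CH2:2]/[CH:6]=[CH:5]/C(C)C` is built around the oxygen O9. On one side O9 is bonded to C1, which also carries a methoxy group and the terminal methylene C8. On the other side O9 is bonded to the methylene C2, and C2 leads on to the alkene carbons C6 and C5. An isopropyl group sits on C5.

Which bonds must change to reach `CO[C:1]([CH2:8][C@H:5](C(C)C)[CH:6]=[CH2:2])=[O:9]`? C8-C5 forms and O9-C2 breaks. Around them the double bonds change places: C1-O9 rises to a double bond, C2-C6 rises to a double bond, C8-C1 drops to a single bond, and C6-C5 drops to a single bond. C1 ends as the carbonyl carbon of a methyl ester, C5 becomes a stereocentre that holds the isopropyl group, and C6 and C2 are left as a vinyl group.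

What shape does the saddle point take? In the optimised structure the reacting atoms C1, C8, C5, C6, C2 and O9 form a ring of six atoms, and this ring is a boat. The saddle point and the minima on both sides were optimised at B3LYP-D3(BJ)/def2-SVP in the gas phase; the other levels are single points on those structures.

How high is the barrier, and what does each level give for it? A convention comes before any energy: barriers are counted from the reactant at its lowest located minimum; unless something else is named they are given in electronic energy, in the gas phase, at B3LYP-D3(BJ)/def2-SVP.

At the level of the geometries themselves, the computed climb is a 19.5 kcal/mol barrier in electronic energy above the reactant at its lowest located minimum at B3LYP-D3(BJ)/def2-SVP in the gas phase.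

What does the second level give with the basis set kept? The single points yield a 23.0 kcal/mol barrier in electronic energy above the reactant at its lowest located minimum at PBE0-D3(BJ)/def2-SVP//B3LYP-D3(BJ)/def2-SVP in the gas phase. With the other basis set the result is a 22.3 kcal/mol barrier in electronic energy above the reactant at its lowest located minimum at PBE0-D3(BJ)/def2-TZVP//B3LYP-D3(BJ)/def2-SVP in the gas phase.

What does the step release? The calculation finds a -34.1 kcal/mol reaction energy in electronic energy between the separate, relaxed molecules of the two sides at B3LYP-D3(BJ)/def2-SVP in the gas phase. Next stands a -35.3 kcal/mol reaction energy in electronic energy between the separate, relaxed molecules of the two sides at PBE0-D3(BJ)/def2-SVP//B3LYP-D3(BJ)/def2-SVP in the gas phase, and then a -34.6 kcal/mol reaction energy in electronic energy between the separate, relaxed molecules of the two sides at PBE0-D3(BJ)/def2-TZVP//B3LYP-D3(BJ)/def2-SVP in the gas phase.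

How do the barriers stand against the geometry's own level? For the one, set against B3LYP-D3(BJ)/def2-SVP, PBE0-D3(BJ)/def2-SVP//B3LYP-D3(BJ)/def2-SVP raises the barrier, counted from the reactant at its lowest located minimum, by 3.5 kcal/mol, both in electronic energy in the gas phase. For the other, set against B3LYP-D3(BJ)/def2-SVP, PBE0-D3(BJ)/def2-TZVP//B3LYP-D3(BJ)/def2-SVP raises the barrier, counted from the reactant at its lowest located minimum, by 2.8 kcal/mol, both in electronic energy in the gas phase.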